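Groups at the reacting atoms, as drawn in `[N-:3]=[N+:2]=[O:8].CC(C)[C:1]#[C:5]C>>CC(C)[c:1]1[n:3][n:2][o:8][c:5]1C`: C1 of the alkyne carries an isopropyl group and C5 carries a methyl group. As drawn, from left to right, this step is a 1,3-dipolar cycloaddition of nitrous oxide to an alkyne. Note to self on the left side: nitrous oxide is a chain of three atoms, N3, N2 and O8, drawn with two double bonds, a formal negative charge on the end atom N3 and a formal positive charge on the central atom N2. O8, the other end, has no formal charge. In the alkyne, C1 and C5 share a triple bond, and neither has a hydrogen. On the right stands one molecule with a ring of five atoms and no formal charges. Two bonds are new, O8-C5 and N3-C1, and no bond between labelled atoms is gone. In the ring, the isopropyl-bearing C1 has N3 as a neighbour, and the methyl-bearing C5 has O8. The geometries come from B3LYP-D3(BJ)/def2-SVP and stay the same at both levels; a reaction energy is the difference between the separate, relaxed molecules of the two sides; the comparison is of electronic energies in the gas phase. The reaction energy of this step is -42.7 kcal/mol at M06-2X/def2-TZVP, -46.6 kcal/mol at ωB97M-V/def2-TZVP: a shift of -3.9 kcal/mol. In this class, with 119 steps counted, the same change of level shifts the reaction energy by -3.3 kcal/mol in the median, by -3.9 kcal/mol to -3.0 kcal/mol in eight of ten; this step is among those counted and lies at the lower end of that span. For a further step of this class, take 3.3 kcal/mol off the value at M06-2X/def2-TZVP, and the result estimates that step's reaction energy at ωB97M-V/def2-TZVP, give or take 0.6 kcal/mol (how far that span reaches from its median); what the margin covers is the shift's spread among the counted steps, not the error of either level. For this step the rule yields -42.7 kcal/mol less 3.3 kcal/mol, that is -46.0 kcal/mol, where ωB97M-V/def2-TZVP gives -46.6 kcal/mol, 0.6 kcal/mol away, inside the margin; without the median shift the two values lie 3.9 kcal/mol apart.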